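`CC(=O)N1[CH2:3][CH:2]=[C:6](c2cccc(C#N)c2)[CH2:4]1`

Notes to self on this ring. The ring nitrogen carries an acetyl group and is bonded to both C3 and C4. C3 holds H3 and has C2 as its other ring neighbour. C4 holds H4 and has C6 as its other ring neighbour. C6 carries the aryl ring with the cyano group, and C2 and C6 share the ring double bond. The step as drawn: `CC(=O)N1[CH2:3][CH:2]=[C:6](c2cccc(C#N)c2)[CH2:4]1>>CC(=O)n1[cH:3][cH:2][c:6](-c2cccc(C#N)c2)[cH:4]1.[H][H]`. H3-C3 breaks, C4-H4 breaks and H3-H4 forms. As drawn, from left to right, this step is a loss of dihydrogen from a five-membered ring (a 1,4-elimination across the ring).

Now the forecaster's reasoning from these structures. The forecaster reasoned that both carbon-hydrogen bonds would have to stretch a good deal before the new bond repaid the cost, and it expected the barrier to be set by that cost. It judged the two breaking bonds electronically near-equivalent, since both would be next to nitrogen and next to the same double bond. The two should lengthen in step, with the new bond forming as they broke. The forecaster reasoned that the need to stretch two carbon-hydrogen bonds would keep the transition state near the middle of the path. It expected a single transition state, with no intermediate and no hidden second phase.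

Next, the path itself. Bond orders are Wiberg bond orders in the IAO basis. The setting, unless another is named: electronic energy, B3LYP-D3(BJ)/def2-SVP, the gas phase, with a barrier measured from the minimum at the reactant end of the path.

H3 and H4 are the atoms to watch: 1% of the way along the stretch of the path in which the bonds change, the electronic energy at B3LYP-D3(BJ)/def2-SVP in the gas phase lies 28.7 kcal/mol above the minimum at the reactant end of the path; H3-H4 measures 1.68 Å (bond order 0.04), H3-C3 measures 1.18 Å (0.86), C4-H4 measures 1.17 Å (0.87).

Where does the transition state lie? 36% of the stretch of the path in which the bonds change lies before the transition state. The blind forecast that the transition state would be central holds: early or late is judged here by the bond orders: on average the three forming and breaking bonds have come 46% of their way at the transition state (early under 40%, late over 60%), which makes it central; the place on the way, in per cent of the stretch, is a second measure.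

And how do the two bonds to carbon compare at that saddle point? H3-C3 and C4-H4 are about equally far along at the transition state.

For the height of the saddle point, the calculation gives a 60.4 kcal/mol barrier at ωB97M-V/def2-TZVP//B3LYP-D3(BJ)/def2-SVP in the gas phase, in electronic energy, above the minimum at the reactant end of the path. Beside it stands a 57.8 kcal/mol barrier at B3LYP-D3(BJ)/def2-SVP in the gas phase, in electronic energy, above the minimum at the reactant end of the path. The blind forecast of 41.0 kcal/mol for the barrier in electronic energy above the minimum at the reactant end of the path at B3LYP-D3(BJ)/def2-SVP in the gas phase came out 16.8 kcal/mol too low.

Do H3-C3 and H3-H4 change together or one after the other? Along the path H3-C3 and H3-H4 change together. Turning to the sequence: the blind forecast that the two bonds would change together along the path is left without a verdict here. The forecast that the path would run in one stage holds: the path has a single stage.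

Now back to H3-H4, H3-C3 and C4-H4: 75% of the way along the stretch of the path in which the bonds change, the electronic energy at B3LYP-D3(BJ)/def2-SVP in the gas phase lies 39.5 kcal/mol above the minimum at the reactant end of the path; H3-H4 measures 0.78 Å (bond order 0.86), H3-C3 measures 1.92 Å (0.09), C4-H4 measures 1.89 Å (0.10).

At 75% of that stretch the path is not yet at its end: the energy there lies 25.1 kcal/mol above the minimum at the product end of the path. The step comes with a reaction energy of 14.4 kcal/mol at B3LYP-D3(BJ)/def2-SVP in the gas phase, in electronic energy, between the minima at the two ends of the path.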